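Which bonds change in `Fc1ccccc1[C:2](=[O:3])[SiH3:5]>>Fc1ccccc1[C:2][O:3][SiH3:5]`, and what barrier does this step carry? The step drawn here, read from left to right, is a 1,2-shift of silicon from carbon to oxygen in an acylsilane. Si5-O3 forms and Si5-C2 breaks, and C2-O3 drops to a single bond. In the reactant, C2 is a carbonyl carbon with three neighbours: O3, Si5 and a carbon of a six-membered benzene ring. The ring carbon next to that attachment point bears a fluorine atom, ortho to the acyl carbon C2. O3 is terminal, with C2 as its one neighbour. Si5 carries three hydrogens, and C2 is its fourth partner. In the product, Si5 has left C2 and passed to O3, which now has two neighbours, C2 and Si5. C2 is drawn with two neighbours, O3 and the ring carbon, and with no hydrogen, as a divalent carbene carbon. Both structures are neutral and carry no formal charge. Barriers are told in electronic energy, at B3LYP-D3(BJ)/def2-SVP; a solvent model enters by single points alone, on the geometries optimised in the gas phase; a barrier is counted from the reactant at its lowest located minimum. This step has a barrier of 36.6 kcal/mol in the gas phase and one of 36.7 kcal/mol in a conductor-like polarizable continuum model of acetonitrile, a shift of +0.1 kcal/mol with the change of medium. Among the steps counted for the class, 105 in all, the barrier shifts by a median of +1.0 kcal/mol, in eight of ten steps by +0.2 kcal/mol to +1.7 kcal/mol; this step belongs to those counted and lies below that span. Should a further step of the class come up, add 1.0 kcal/mol to the value in the gas phase, and the result estimates that step's barrier in the conductor-like model of acetonitrile; the margin that goes with the estimate is 0.8 kcal/mol, the farthest that the span runs from its median; the margin is on the shift alone, not on how true the continuum model is; the margin of this class is larger than half of its median shift (0.8 kcal/mol against 1.0 kcal/mol): in eight of ten counted steps the barrier shifts the same way, by +0.2 kcal/mol at one end and +1.7 kcal/mol at the other. For the step at hand, 36.6 kcal/mol plus 1.0 kcal/mol gives 37.6 kcal/mol; in the conductor-like model of acetonitrile the calculation finds 36.7 kcal/mol; the two lie 0.9 kcal/mol apart, outside the margin; without the 1.0 kcal/mol of the rule the gap is 0.1 kcal/mol, the smaller of the two: here the 1.0 kcal/mol takes the estimate further off. B3LYP-D3(BJ)/def2-SVP puts this step's gas-phase barrier too high: on the same geometries ωB97M-V/def2-TZVP gives 29.6 kcal/mol.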